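Look at `C/[N+:1]([CH2-:2])=[CH:8]\C#N.N#C[C:4]#[C:3]C#N>>C[N:1]1[CH2:2][C:3](C#N)=[C:4](C#N)[C@@H:8]1C#N` and ask which bonds have to be made and which broken: C8-C4 and C2-C3 form, and no bond breaks. As drawn, from left to right, this step is a 1,3-dipolar cycloaddition of an azomethine ylide to an alkyne.

What are the two molecules? The azomethine ylide is `C/[N+:1]([CH2-:2])=[CH:8]\C#N`. Its centre is N1, which carries a formal plus charge, a methyl group, a single bond to C2 and a double bond to C8. What sits at the two carbon ends? C2 is a methylene end with two hydrogens and a formal minus charge. C8 bears one hydrogen and a cyano group, so the two ends of this molecule are different as drawn.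

The alkyne is `N#C[C:4]#[C:3]C#N`. It is a chain with the same group at each end: C3 and C4 are joined by a triple bond, and each of them bears one cyano group and nothing else. Neither carbon has a hydrogen, and the molecule carries no formal charges.

Which end meets which? The labels tell you: C2 pairs with C3, and C8 pairs with C4.

Now the product, `C[N:1]1[CH2:2][C:3](C#N)=[C:4](C#N)[C@@H:8]1C#N`. What is new in it is a five-membered ring made of N1, C2, C3, C4 and C8. C3-C4, a triple bond in the alkyne, is a double bond here, and each of its carbons keeps its cyano group; N1-C8, a double bond in the ylide, is now a single bond. N1 is a neutral ring nitrogen with its methyl group, and C8 is now a stereocentre bearing its hydrogen and its cyano group.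

Both barriers are electronic energies in the gas phase, counted from the complex of the two partners, on geometries from B3LYP-D3(BJ)/def2-SVP. Counted from the separated molecules this step's barrier at B3LYP-D3(BJ)/def2-SVP is negative, -7.2 kcal/mol: the two first bind to a complex 8.0 kcal/mol below them, and the saddle point still lies below where they started; so the barriers here count from that complex. The depth of the complex is no sharp number here: in a double-zeta basis close partners borrow each other's basis functions, and that lowers both the complex and the transition state by a few kcal/mol against the separated molecules. At B3LYP-D3(BJ)/def2-SVP this step's barrier is 0.8 kcal/mol, at ωB97M-V/def2-TZVP 0.3 kcal/mol: a move by -0.5 kcal/mol. For that change the class's median is +1.1 kcal/mol over 137 steps computed alike; eight of ten lie between 0.0 kcal/mol and +1.7 kcal/mol; this step lies under the lower end of that span. A next step of this class computed alike: its barrier at B3LYP-D3(BJ)/def2-SVP plus the class's median, give or take 1.1 kcal/mol, is what to expect at ωB97M-V/def2-TZVP: it held in eight of ten or more of these steps. On this step itself 0.8 kcal/mol with the median added gives 1.9 kcal/mol, 1.6 kcal/mol from the 0.3 kcal/mol at ωB97M-V/def2-TZVP: outside that allowance; without the median added the miss is 0.5 kcal/mol; this step is itself among the 137 steps counted.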